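`C/[N:2]=[N+:3](\C)[N-:6]C(=O)C(F)(F)F.C/[CH:9]=[CH:5]/CC#N>>C[N:2]1[N:3](C)[N:6](C(=O)C(F)(F)F)[C@@H:9](C)[C@@H:5]1CC#N`

`C/[N:2]=[N+:3](\C)[N-:6]C(=O)C(F)(F)F.CO/[CH:5]=[CH:9]/C>>CO[C@H:5]1[N:2](C)[N:3](C)[N:6](C(=O)C(F)(F)F)[C@@H:9]1C`

The pair shown is made of two reactions of a single class: from left to right as drawn, a 1,3-dipolar cycloaddition of an azimine to an alkene each time.

Both the cyanomethyl member and the methoxy member start from one and the same azimine, a chain of the three nitrogen atoms N2, N3 and N6. N2 and N3 each carry a methyl group, and N6 carries a trifluoroacetyl group. N2-N3 is drawn as a double bond, N3 bears a positive formal charge and N6 a negative one. Beside the azimine on each left-hand side stands an alkene, with the double bond C5-C9 and a methyl group on C9. The right-hand side of each reaction is a single molecule built on a saturated five-membered ring of three nitrogen atoms and two carbon atoms. Two bonds are new on that side: N2-C5 and N6-C9 form. N2-N3 drops to a single bond, C5-C9 drops to a single bond, and the formal charges on N3 and N6 are gone. The one group that is changed is the group on C5. In the cyanomethyl member it is joined to C5 through its methylene carbon, with the cyano group one carbon away from C5. In the methoxy member it is joined to C5 through its oxygen atom. On each side the group stands on an atom whose bonds change: an alkene carbon of C5-C9 on the left-hand side, a ring carbon bonded to N2 and C9 on the right-hand side.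

Right-hand side less left-hand side, taken between the separate, relaxed molecules of the two sides: that is either member's reaction energy; the reaction energies compared are electronic ones, from the single level B3LYP-D3(BJ)/def2-SVP; two reaction energies within 1.0 kcal/mol of each other are too close to call; otherwise the more negative one is named as the lower; reactants and products keep their gas-phase structures, and the solvent model is applied to these in a single-point calculation. For the reaction energy in the gas phase the calculation returns -45.8 kcal/mol for the cyanomethyl member and -45.6 kcal/mol for the methoxy member, 0.2 kcal/mol from each other: no lower member is named. In a conductor-like polarizable continuum model of acetonitrile the cyanomethyl member shows a reaction energy of -39.8 kcal/mol, the methoxy member one of -37.9 kcal/mol, so that the cyanomethyl member lies 1.9 kcal/mol lower. The difference, the methoxy member's reaction energy less the cyanomethyl member's, is itself a reaction energy: that of a formal exchange, the methoxy member's reaction run forwards and the cyanomethyl member's run backwards. As the medium changes, the cyanomethyl member's reaction energy shifts by +6.0 kcal/mol, the methoxy member's by +7.7 kcal/mol; with its sign, the difference is +0.2 kcal/mol before and +1.9 kcal/mol after the change, 1.7 kcal/mol apart. Within the class (289 counted pairs from 214 reactions), a pair's difference changes by a median of 1.0 kcal/mol, against 6.1 kcal/mol for a reaction energy alone, both as sizes; in eight pairs out of ten the change is 1.7 kcal/mol or less; for the 224 pairs that can be ranked in the gas phase, the ranking in the conductor-like model of acetonitrile is the same in 193, reversed in 1 and too close to call in 30; this pair was itself counted. On a further pair from this class, the difference in the gas phase is kept as the estimate in the conductor-like model of acetonitrile, with 1.7 kcal/mol either way covering eight cases out of ten; the ranking is kept in 193 of 224 ranked pairs; one reaction energy alone shifts by 6.1 kcal/mol in the median, at least double the 1.0 kcal/mol of a difference; what is measured is the change of medium, not the error of the continuum model. The rule, applied to this pair, misses by 1.7 kcal/mol, within the 1.7 kcal/mol allowed; no ranking can be given in the gas phase; in the conductor-like model of acetonitrile the cyanomethyl member is the lower.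

How often such an estimate holds was counted on some computed cases of the class; for further cases it may hold less often.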